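In `COC[N:3]=[N+:6]=[N-:5].COC[CH:4]=[CH2:7]>>COC[N:3]1[N:6]=[N:5][C@H:4](COC)[CH2:7]1` two bonds have to be made, N3-C7 and N5-C4, and nothing drawn has to break outright: N3-N6 drops to a single bond, and C7-C4 drops to a single bond.

As drawn, from left to right, this step is a 1,3-dipolar cycloaddition of an azide to an alkene.

Start with the azide, `COC[N:3]=[N+:6]=[N-:5]`, a chain of three nitrogens, N3, N6 and N5. N3 is the end that carries the substituent, a methoxymethyl group, which puts a methylene carbon directly on the reacting nitrogen and an oxygen one atom further out. N6, in the middle of the chain, has the formal plus charge. N5, at the free end, has the formal minus charge and bears no group.

The partner is the alkene `[CH2:7]=[CH:4]COC`, allyl methyl ether, with its double bond between C4 and C7. C7 is a bare methylene end with two hydrogens. C4 holds one hydrogen and a methoxymethyl group, the same group that stands on N3.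

Now pair up the ends as drawn. The substituted nitrogen N3 goes onto the bare methylene end C7, and the free nitrogen N5 goes onto the substituted carbon C4.

The product, `COC[C@@H:4]1[CH2:7][N:3](COC)[N:6]=[N:5]1`, is a neutral five-membered ring, and the formal charges of the azide are gone. Walking round it, N3 is joined to N6, N6 to N5, N5 to C4, C4 to C7 and C7 back to N3. N6 and N5 are joined by a double bond in the azide as drawn and again in the ring as drawn. N3 now has three single bonds, to N6, to C7 and to its methoxymethyl group. C4 is a stereocentre, drawn as one configuration, and holds its hydrogen, its methoxymethyl group, N5 and C7. C7 is a ring methylene between N3 and C4, which places the two methoxymethyl groups on ring atoms with C7 between them. Both oxygens stay outside the ring, and no bond to them changes.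

At the saddle point N3, N6, N5, C4 and C7 form a ring of five atoms. How far have N3-C7 and N5-C4 come at that point, and where does this step stand among its like?

At B3LYP-D3(BJ)/def2-SVP in the gas phase: electronic energies, counted from the complex of the two partners; a bond's progress is the share made of its change in Wiberg bond order between the path's two ends. The step has a barrier of 18.7 kcal/mol and a reaction energy of -21.0 kcal/mol. At the saddle point N3-C7 measures 2.14 Å (bond order 0.33) and N5-C4 measures 2.15 Å (bond order 0.35). On the mean the two forming bonds have come 35% of their way at the saddle point; the 434 steps of its class computed alike show a median of 35%, eight of ten between 26% and 39%: this step lies inside that span. Up to a reaction energy of -21.0 kcal/mol, their median, these steps make up the more downhill half, with saddle points at a median of 34%; the other half at 37%: in this class the bonds have come less far at the saddle points of the more downhill steps; this step is of the more downhill half. The 87 classes computed alike, cut in three by their median reaction energies: in the most downhill third (-107.9 kcal/mol to -31.5 kcal/mol) the classes' saddle points lie at a median of 27%, in the middle third at 39%, in the third at the uphill end (-9.5 kcal/mol to +39.7 kcal/mol) at 51%; this step's class, at -21.0 kcal/mol, is of the middle third; for related steps textbooks know this direction, the more downhill the earlier the saddle point, as the Hammond postulate. In this step's class the bonds have come within 9 points of the class's median in eight of ten or more of the steps: so much to allow for on a next step of the class; less far the more downhill that next step is.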